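Which groups sit on and next to the reacting atoms in `C[C:4](=O)[O:9]/[C:7](C)=[CH:8]\[C:2](c1cccc(C#N)c1)=[O:1]>>C[C:4](=O)[O:1]/[C:2](c1cccc(C#N)c1)=[CH:8]\[C:7](C)=[O:9]`? On the left, C4 is the carbonyl carbon of an acetyl group: it bears a methyl group and a doubly bonded oxygen, and its single bond runs to O9. O9 links it to C7, which bears a methyl group and a double bond to C8. C8 bears one hydrogen and joins C2. C2 is a ketone carbon: it carries the doubly bonded O1 and a phenyl ring with a cyano group meta to C2.

As drawn, from left to right, this step is a 1,5-shift of an acyl group between the two oxygens of an enol ester of a 1,3-dicarbonyl compound.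

Which atoms make up the chain of this shift? O1, C2, C8, C7 and O9 link the two oxygens, and C4 is bonded to O9 in the reactant. Across the double bond between C7 and C8, O9 and C2 stand cis as drawn.

Which bonds does the acetyl group make and lose? O1-C4 forms. O9-C4 breaks. These are the only two bonds drawn as formed or broken, and the methyl group and the doubly bonded oxygen on C4 stay in place.

What changes along the chain? C2-C8 rises to a double bond and C7-O9 rises to a double bond. O1-C2 drops to a single bond and C8-C7 drops to a single bond. The cyano group lies on the ring, outside the chain, and none of its bonds changes.

What is new in the product? In `C[C:7](=[O:9])/[CH:8]=[C:2](\[O:1][C:4](C)=O)c1cccc(C#N)c1` the acetyl group stands on O1, and the ketone carbon is now C7, beside its methyl group.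

The geometries come from B3LYP-D3(BJ)/def2-SVP; the barriers, electronic energies in the gas phase, count from the reactant at its lowest located minimum. Between M06-2X/def2-TZVP and ωB97M-V/def2-TZVP this step's barrier moves by -2.1 kcal/mol: from 16.1 kcal/mol to 14.0 kcal/mol. That move has a median of -2.1 kcal/mol in its class (160 steps computed alike) and runs from -2.6 kcal/mol to -1.7 kcal/mol in eight of ten: this step lies inside that span. For a next step of this class computed alike: add the class's median to the barrier at M06-2X/def2-TZVP and allow for 0.5 kcal/mol: so near the sum came to the barrier at ωB97M-V/def2-TZVP in eight of ten or more of these steps. Held against this step: the sum, 14.0 kcal/mol, lies 0.0 kcal/mol from the barrier at ωB97M-V/def2-TZVP, 14.0 kcal/mol: inside the allowance.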